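Follow the reaction `C[C:7]#[N+:6][N-:8]c1ccc([N+](=O)[O-])cc1.CS(=O)(=O)[C:1]#[N:5]>>CS(=O)(=O)[c:1]1[n:8](-c2ccc([N+](=O)[O-])cc2)[n:6][c:7](C)[n:5]1` along its path from the reactant end to the product end, and say where its transition state lies and how high it stands.

The groups on the reacting atoms can be read off the drawing. In `C[C:7]#[N+:6][N-:8]c1ccc([N+](=O)[O-])cc1`, C7 carries a methyl group and is triply bonded to N6, which bears a formal positive charge. N6 is joined to N8, which bears a formal negative charge and carries a phenyl ring with a nitro group para to the nitrogen. C7, N6 and N8 make up a chain of three atoms, with C7 and N8 at its ends. In `CS(=O)(=O)[C:1]#[N:5]`, C1 carries a methylsulfonyl group and is triply bonded to N5. C1 and N5 are the two atoms of the cyano group.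

The drawn product `C[c:7]1[n:5][c:1](S(C)(=O)=O)[n:8](-c2ccc([N+](=O)[O-])cc2)[n:6]1` holds a five-membered ring of three nitrogens and two carbons. Around that ring, C1 stands between N5 and N8, N6 between N8 and C7, and C7 between N6 and N5. The methylsulfonyl group stays on C1, the methyl group on C7 and the aryl group on N8. Two bonds form, C7-N5 and N8-C1. C7-N6 and N5-C1, drawn triple in the two partners, are ring bonds in the product. The formal charges on N6 and N8 are gone from the drawing of the product, and those of the nitro group remain.

As drawn, from left to right, this step is a 1,3-dipolar cycloaddition of a nitrile imine to a cyano group.

Energies are given in electronic energy at B3LYP-D3(BJ)/def2-SVP in the gas phase and a barrier is counted from the complex of the two partners, unless something else is named. By bond order is meant the Wiberg bond order in the IAO basis.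

Where does the transition state lie on the path? 28% of the stretch of the path in which the bonds change lies before the transition state. The atoms to look at there are C7 facing N5 and N8 facing C1. 28% into the stretch of the path in which the bonds change, the electronic energy at B3LYP-D3(BJ)/def2-SVP in the gas phase stands at 5.1 kcal/mol above the complex of the two partners; C7-N5 is 2.28 Å long (bond order 0.19), N8-C1 is 2.19 Å long (0.24).

How high does the transition state stand? The calculation finds a barrier of 5.1 kcal/mol at B3LYP-D3(BJ)/def2-SVP in the gas phase, in electronic energy, above the complex of the two partners. Beside it stands a barrier of 6.8 kcal/mol at ωB97M-V/def2-TZVP//B3LYP-D3(BJ)/def2-SVP in the gas phase, in electronic energy, above the complex of the two partners.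

How far have the bond changes come at that saddle point? Judged by how far the bond changes have come at the transition state, 16% on average (under 40% early, over 60% late), the transition state is early; the per cent of the stretch says where it lies on the way, which is another measure.

Along the path the bonds change in one stage. The bonds to look at next are again C7-N5 and N8-C1. 100% into the stretch of the path in which the bonds change, the electronic energy at B3LYP-D3(BJ)/def2-SVP in the gas phase stands at 59.5 kcal/mol below the complex of the two partners; C7-N5 is 1.40 Å long (bond order 1.22), N8-C1 is 1.44 Å long (1.17). From the point at 100% of that stretch the energy has 16.7 kcal/mol yet to fall to the minimum at the product end of the path. The step as a whole comes with a -76.2 kcal/mol reaction energy at B3LYP-D3(BJ)/def2-SVP in the gas phase, in electronic energy, between the minima at the two ends of the path.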